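We start with what the drawing gives us: the two alkynes `C[C:6]#[C:5]c1c(F)c(F)c(F)c(F)c1F` and `Cc1ccc([C:5]#[C:6]C)cc1`, each facing the partner `[CH2:1]=[NH+:8][CH2-:7]`. In both alkynes a methyl group sits on C6 and an aryl ring sits on C5, and these two carbons are the ends of the triple bond. The ring is the one thing we change: pentafluorophenyl in one member, 4-methylphenyl in the other. It stands directly on C5, an atom that gains a bond. On the board we write the pentafluorophenyl member as `[CH2:1]=[NH+:8][CH2-:7].C[C:6]#[C:5]c1c(F)c(F)c(F)c(F)c1F>>C[C:6]1=[C:5](c2c(F)c(F)c(F)c(F)c2F)[CH2:7][NH:8][CH2:1]1`. Two bonds form, C1-C6 and C7-C5, and the product carries a five-membered ring with N8 between C1 and C7.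

The forecaster pictured the partner as an electron-rich azomethine ylide. It reasoned that the filled orbital of that ylide would meet the empty orbital of the alkyne. The ring on C5 should pass its character straight to the triple bond. The forecaster expected the 4-methylphenyl ring to raise that empty orbital somewhat and make the triple bond a poorer acceptor. The forecaster reasoned that the five fluorines would pull the empty orbital down and strengthen the interaction with the ylide. The forecaster concluded that the pentafluorophenyl member would have the lower barrier, and it guessed a size for the gap between the two.

Unless something else is named, an energy here is an electronic energy at ωB97M-V/def2-TZVP on geometries from B3LYP-D3(BJ)/def2-SVP in the gas phase and a barrier is counted from the complex of the two partners. On the order of the two barriers, the blind forecast that the pentafluorophenyl member would have the lower barrier holds: the barrier in electronic energy above the complex of the two partners at ωB97M-V/def2-TZVP//B3LYP-D3(BJ)/def2-SVP in the gas phase for the pentafluorophenyl member, 4.3 kcal/mol, is lower than that for the 4-methylphenyl member, 9.4 kcal/mol. The blind forecast of 3.0 kcal/mol for the gap by which the pentafluorophenyl member would lie below the other, both barriers taken in electronic energy above the complex of the two partners at ωB97M-V/def2-TZVP//B3LYP-D3(BJ)/def2-SVP in the gas phase, came out 2.1 kcal/mol too small. Going from one ring to the other, the barrier in electronic energy above the complex of the two partners at ωB97M-V/def2-TZVP//B3LYP-D3(BJ)/def2-SVP in the gas phase of the 4-methylphenyl member lies 5.1 kcal/mol above that of the pentafluorophenyl member.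

Now we turn to the transition states of the two members. The aryl ring stands on C5. The next bond to ask about is C7-C5, and C7-C5 at the transition state of the pentafluorophenyl member, 2.64 Å, is longer than that bond at the transition state of the 4-methylphenyl member, 2.58 Å. We then set the two forming bonds of each member against each other, C7-C5 beside C1-C6. C1-C6 at the transition state of the pentafluorophenyl member, 2.42 Å, is shorter than C7-C5, 2.64 Å. C7-C5 at the transition state of the 4-methylphenyl member, 2.58 Å, is longer than C1-C6, 2.40 Å. We turn to bond orders: the bond orders are of Wiberg's kind, in the IAO basis, at B3LYP-D3(BJ)/def2-SVP. The two members are about the same in the C1-C6 distance, the share of its change in bond order that C1-C6 has made and the share of its change in bond order that C7-C5 has made, all at the transition state. As for the position of the saddle point on the path, the transition state is early in both members.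

Where does the step end? Both paths close on the rings `CC1=C(c2c(F)c(F)c(F)c(F)c2F)CNC1` and `CC1=C(c2ccc(C)cc2)CNC1`. For the energy of that closure, the reaction energy in electronic energy between the minima at the two ends of the path at ωB97M-V/def2-TZVP//B3LYP-D3(BJ)/def2-SVP in the gas phase for the pentafluorophenyl member, -83.1 kcal/mol, is lower than that for the 4-methylphenyl member, -79.0 kcal/mol. One more pair of barriers belongs on the board. The pentafluorophenyl member shows a 3.1 kcal/mol barrier in electronic energy above the complex of the two partners at B3LYP-D3(BJ)/def2-SVP in the gas phase for the pentafluorophenyl member. The 4-methylphenyl member shows an 8.8 kcal/mol barrier in electronic energy above the complex of the two partners at B3LYP-D3(BJ)/def2-SVP in the gas phase for the 4-methylphenyl member.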